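Here is the step, `CC[C:4]1=[CH:8][CH2:6][C:3](=[O:2])[C@@H:9]1C>>CC/[C:4]([CH:8]=[CH2:6])=[CH:9]/C.[C-:3]#[O+:2]`: how high is its barrier, and what does its transition state look like?

The forecaster thought of a stable triple-bonded molecule leaving a five-membered ring. Let us read the drawing with that thought in mind. C3 is the ring carbonyl carbon, joined to C6, a methylene, and to C9, a methine that carries a methyl group. C4 and C8 hold the ring double bond, and C4 also carries an ethyl group. Both C6-C3 and C9-C3 break, and C3 leaves with O2. The diene that remains runs through C6, C8, C4 and C9, with C6-C8 and C4-C9 drawn double and C8-C4 drawn single. The step drawn here, read from left to right, is a cheletropic loss of carbon monoxide from a cyclic ketone to a diene.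

The forecaster pictured both bonds stretching in one event, though unequally. The forecaster reasoned that C9-C3 would be the weaker bond, since C9 carried a methyl group. It expected radical-like character at C9 to be stabilised by that methyl group and by the ethyl-bearing C4. The forecaster thought that C6-C3 would trail, with C6 an unsubstituted methylene. The forecaster expected C9-C3 to stand longer than C6-C3 at the transition state. On the energy, the forecaster reasoned that two bonds would break while the net gain was only an extra double bond and the added strength of the carbon-oxygen triple bond. The forecaster judged the step thermally demanding but accessible. The alkyl groups should lower the barrier by stabilising the diene. The forecaster expected a central transition state. Both bonds should be stretched past bonding there, and the fragments should still be close.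

Now to the calculation, one question at a time, beginning with the geometry. On the methylene side the computed structures have a C6-C3 distance of 1.53 Å at the reactant end of the path and a C6-C3 distance of 2.22 Å at the transition state. The forecast of 2.05 Å for C6-C3 came out 0.17 Å too short. The methine side comes next, with a C9-C3 distance of 1.54 Å at the reactant end of the path and a C9-C3 distance of 2.08 Å at the transition state. The forecast of 2.30 Å for C9-C3 came out 0.22 Å too long. C9-C3 at the transition state, 2.08 Å, is shorter than C6-C3, 2.22 Å.

Distances are one view of the ring coming apart, and the electrons give another. For these, charges are IAO charges and bond orders are Wiberg bond orders in the IAO basis, at B3LYP-D3(BJ)/def2-SVP. The two bonds to the carbonyl carbon stand at a C6-C3 bond order of 0.35 at the transition state and a C9-C3 bond order of 0.41. The departing carbonyl unit shows a C3-O2 bond order of 2.25. Along the chain of the diene the calculation has a C6-C8 bond order of 1.46, a C4-C9 bond order of 1.34 and a C8-C4 bond order of 1.40.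

Then look at the atoms themselves. The carbonyl carbon C3 carries a charge of 0.39 e on C3 at the reactant end of the path and a charge of 0.19 e on C3 at the transition state. Its methylene partner C6 has a charge of -0.30 e on C6 at the reactant end of the path and a charge of -0.28 e on C6 at the transition state. Its methine partner C9 has a charge of -0.15 e on C9 at the reactant end of the path and a charge of -0.11 e on C9 at the transition state.

How far have the two bonds come? C6-C3 stands at 64% of its change in bond order, and C9-C3 stands at 57% of its change in bond order. The pair shows a synchronicity of 0.94 at the transition state. On average the two breaking bonds stand at 60% of their change in bond order at the transition state. The blind forecast that the transition state would be central does not hold: the saddle point is late.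

That leaves the energy, which needs its footing stated. Energies are given in free energy (harmonic, 1 atm) at ωB97M-V/def2-TZVP//B3LYP-D3(BJ)/def2-SVP in the gas phase, unless something else is named, and a barrier is counted from the minimum at the reactant end of the path. The step as a whole comes to a 17.9 kcal/mol reaction energy in free energy (harmonic, 1 atm) between the minima at the two ends of the path at ωB97M-V/def2-TZVP//B3LYP-D3(BJ)/def2-SVP in the gas phase. The climb itself comes to a 55.7 kcal/mol barrier in free energy (harmonic, 1 atm) above the minimum at the reactant end of the path at ωB97M-V/def2-TZVP//B3LYP-D3(BJ)/def2-SVP in the gas phase. The blind forecast of 44.0 kcal/mol for the barrier in free energy (harmonic, 1 atm) above the minimum at the reactant end of the path at ωB97M-V/def2-TZVP//B3LYP-D3(BJ)/def2-SVP in the gas phase came out 11.7 kcal/mol too low.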